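`COC(OC)[C@@H:3]([SiH3:6])[C:9](C)=[O:5]>>COC(OC)/[CH:3]=[C:9](/C)[O:5][SiH3:6]`

`C[C:9](=[O:5])[C@H:3](c1ccncc1)[SiH3:6]>>C/[C:9]([O:5][SiH3:6])=[CH:3]/c1ccncc1`

Read from left to right, both reactions drawn here are of one class: each is a 1,3-shift of a silyl group from carbon to oxygen.

The one thing swapped between these two starting materials is the group on C3: the dimethoxymethyl member carries a dimethoxymethyl group there, and the 4-pyridyl member carries a 4-pyridyl group. The rest of the two drawings is identical. Both molecules are methyl ketones: the carbonyl carbon C9 holds a methyl group and the oxygen O5, and it is bonded to C3. Besides the swapped group, C3 carries one hydrogen and a silyl group, whose silicon, Si6, has three hydrogens of its own. The dimethoxymethyl group is a single carbon with one hydrogen and two methoxy groups. The 4-pyridyl group is a ring of six atoms, one of them nitrogen, attached through the carbon opposite that nitrogen. In both members the swapped group sits directly on C3, an atom that loses a bond, and none of the group's own bonds changes in the drawing. Reading left to right, Si6-O5 forms and Si6-C3 breaks. C3-C9 rises to a double bond, and C9-O5 drops to a single bond. Each product is a silyl enol ether, with the silyl group on O5 and with its hydrogen and the swapped group still on C3.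

The barriers are given in electronic energy, all of them at B3LYP-D3(BJ)/def2-SVP; both members' barriers are counted from the reactant at its lowest located minimum; which barrier is the lower is said only for gaps over 1.0 kcal/mol; both media use one set of geometries, optimised in the gas phase.

The dimethoxymethyl member comes to a barrier of 34.0 kcal/mol in the gas phase, the 4-pyridyl member to one of 30.6 kcal/mol: the 4-pyridyl member has the lower barrier, by 3.4 kcal/mol.

In a conductor-like polarizable continuum model of toluene the barrier is 33.7 kcal/mol for the dimethoxymethyl member and 30.6 kcal/mol for the 4-pyridyl member; between the two lies a gap of 3.1 kcal/mol, the 4-pyridyl member being the lower.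

The change from the gas phase to the conductor-like model of toluene moves the dimethoxymethyl member's barrier by -0.3 kcal/mol and the 4-pyridyl member's by 0.0 kcal/mol; with its sign, as the 4-pyridyl member's barrier less the dimethoxymethyl member's, the gap reads -3.4 kcal/mol and then -3.1 kcal/mol: a move of 0.3 kcal/mol.

Taking the counted pairs of the class together, 150 pairs of 150 reactions, by size, the median move is 0.4 kcal/mol for a barrier and 0.3 kcal/mol for a gap, and eight gaps of ten move by 0.6 kcal/mol or less; where the gap is called in the gas phase, in 98 pairs, the order holds in the conductor-like model of toluene in 92, turns in none and is too close to call in 6; the class's count takes in this pair too.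

Where a further pair of the class comes in, the gap in the conductor-like model of toluene is estimated as the gap in the gas phase, plus or minus 0.6 kcal/mol in eight cases of ten; the barriers themselves move somewhat further: 0.4 kcal/mol in the median against 0.3 kcal/mol, less than twice as far; what is counted is what the change of medium does to a pair's gap, not the error of the continuum model.

This pair's own move of the gap, 0.3 kcal/mol, lies within the 0.6 kcal/mol that covers eight cases of ten; the pair's order holds: the 4-pyridyl member has the lower barrier in the gas phase and in the conductor-like model of toluene.

How often such an estimate holds was counted on some computed cases of the class; for further cases it may hold less often.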